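Let us put the step on the board: `C([CH:1]=[CH2:6])Oc1[c:5]c(c(O)c2c1C(=O)C1=C(C(=O)[C@]3(C1=O)c1c(c4c(cc(nc4O)/C=C/C=C/C)cc1CC3)O)C2=O)NC(C)C>>C(=C\C=C\C)/c1nc(O)c2c(c3c(cc2c1)CC[C@@]13C(C2=C(C(c3c(C2=O)c(c([c:5]2[C@H:1]([CH2:6])COc32)NC(C)C)O)=O)C1=O)=O)O`. We begin with the neighbours of C5, the radical carbon of the aromatic ring. One ring neighbour of C5 carries the isopropylamino group, and the other carries the ether oxygen of the allyl group. That oxygen is joined to a methylene carbon, the methylene carbon is joined to C1, and C1 is doubly bonded to the terminal carbon C6. The step is a closure of a five-membered ring by an aryl radical on an allyl group.

Now we count what has to change. C1-C5 forms. Of the two alkene carbons, C1 is the one that bonds to C5, and C6 stands outside the new ring. C6-C1 turns into a single bond. In the product C6 is a methylene carbon carrying the unpaired electron. The product has a new five-membered ring, and the ether oxygen belongs to it.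

That leaves us with three questions. How far apart are C1 and C5 in the transition structure? What happens to the length of C6-C1 across the three structures? And how high does the barrier lie?

For the new bond, the computation returns a C1-C5 distance of 2.29 Å at the saddle, beside C1-C5 of length 1.52 Å at the path's end. For the alkene bond, we read a C6-C1 distance of 1.32 Å at the reactant end, a C6-C1 distance of 1.35 Å at the transition state and a C6-C1 distance of 1.49 Å at the product end of the path.

We turn to the energies: gas-phase free energy (low modes after Grimme, at 298 K and 1 atm) is meant, measured from the minimum at the start of the path. Behind both energies and geometries stands a neural network potential, OrbMol v2. For this ring closure we have a barrier that comes to 6.3 kcal/mol. Where does the step finish? The closure comes with a -27.8 kcal/mol reaction energy from the first minimum to the last. The barrier rests on a single starting conformer. The potential imitates ωB97M-V in def2-TZVPD.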